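`CO[C:4]1=[CH:12][CH2:11][CH2:13][CH:1]=[C:10]1C.[CH:5]#[CH:7]`

A methoxy group on C4 and a methyl group on C10 sit on neighbouring carbons of the six-membered ring of `CO[C:4]1=[CH:12][CH2:11][CH2:13][CH:1]=[C:10]1C`. The two methylene carbons of that ring, C11 and C13, are bonded to each other and carry hydrogens alone. Each has beside it a ring carbon with one hydrogen: C12 next to C11, and C1 next to C13. C4 is double-bonded to C12, and C10 to C1. The second molecule, `[CH:5]#[CH:7]`, has two carbons, C5 and C7, joined by a triple bond, each with one hydrogen. The reaction as drawn is `CO[C:4]1=[CH:12][CH2:11][CH2:13][CH:1]=[C:10]1C.[CH:5]#[CH:7]>>CO[c:4]1[cH:12][cH:11][cH:13][cH:1][c:10]1C.[CH2:5]=[CH2:7]`. As drawn, from left to right, this step is a transfer of two hydrogens from a cyclohexadiene to an alkyne, drawn as one step. One hydrogen leaves each methylene carbon: C11-H11 breaks and H11-C5 forms, while C13-H13 breaks and H13-C7 forms. What is new in `CO[c:4]1[cH:12][cH:11][cH:13][cH:1][c:10]1C` is the benzene ring, in which C11-C13 gains double-bond character and C11 and C13 each bear one hydrogen. In `[CH2:5]=[CH2:7]`, C5 and C7 are joined by a double bond, and each bears two hydrogens. Barriers from the separated molecules, in electronic energy, in the gas phase, on geometries optimised at B3LYP-D3(BJ)/def2-SVP. This step's barrier is 27.8 kcal/mol at B3LYP/def2-SVP and 23.5 kcal/mol at B3LYP-D3(BJ)/def2-SVP: it moves by -4.3 kcal/mol. In its class 46 steps are computed alike, median move -5.3 kcal/mol; the middle eight tenths reach from -6.9 kcal/mol to -4.4 kcal/mol: this step lies over the upper end of that span. Take what B3LYP/def2-SVP gives for the barrier of a next step computed alike, add the class's median, and the result estimates the B3LYP-D3(BJ)/def2-SVP barrier within an allowance of 1.6 kcal/mol: eight of ten or more of the steps counted came within the allowance. The bare distance between this step's two barriers is 4.3 kcal/mol; the median puts the sum at 22.5 kcal/mol, a distance of 1.0 kcal/mol: within the allowance; that allowance is the span's longer side from the median: a step can lie beyond the end nearer the median and within the allowance. This step is not among the 46 steps counted. With the geometries unchanged, a better level, ωB97M-V/def2-TZVP, gives this step a barrier of 34.5 kcal/mol.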